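Start with what sits where. In `[CH2:1]=[CH:3][C:8](=[CH2:4])Br` the bromine is on C8, an inner carbon of the diene and the direct neighbour of the bare methylene end C4. The other end, C1, is also a bare methylene, and it hangs on C3, which carries one hydrogen. In `[O:5]=[CH:6]Cc1ncco1` the aldehyde carbon C6 carries one hydrogen and a methylene link to the oxazole ring, and that link ends on the ring carbon between oxygen and nitrogen.

The step as drawn is `Br[C:8]([CH:3]=[CH2:1])=[CH2:4].c1coc(C[CH:6]=[O:5])n1>>Br[C:8]1=[CH:3][CH2:1][O:5][C@H:6](Cc2ncco2)[CH2:4]1`. Two bonds form, C4-C6 and C1-O5. C8-C3 rises to a double bond, while C4-C8, C3-C1 and C6-O5 each drop to a single bond. The bromine stays on its carbon in a six-membered ring that holds one oxygen.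

The step drawn here, read from left to right, is a hetero-Diels-Alder reaction of a diene with a heterodienophile.

The forecaster reasoned that an aldehyde is a poor partner for a plain diene when no Lewis acid is present. It thought the bromine on C8 would change the barrier only weakly. The forecaster argued that the methylene link would keep the oxazole ring from tuning the carbonyl. The barrier should then be that of a thermal, uncatalysed aldehyde reaction. For the reaction energy the forecaster reasoned that two pi bonds are traded for two sigma bonds. It judged the carbonyl pi bond to be strong and expected the stable product ring to keep the reaction downhill.

Now the energies. The setting, unless another is named: electronic energy, ωB97M-V/def2-TZVP//B3LYP-D3(BJ)/def2-SVP, the gas phase, with a barrier measured from the separated molecules. This step's numbers are for its exo transition state, which lies above the endo one. The calculation finds a barrier of 23.9 kcal/mol at ωB97M-V/def2-TZVP//B3LYP-D3(BJ)/def2-SVP in the gas phase, in electronic energy, above the separated molecules. The blind forecast of 28.0 kcal/mol for the barrier in electronic energy above the separated molecules at ωB97M-V/def2-TZVP//B3LYP-D3(BJ)/def2-SVP in the gas phase came out 4.1 kcal/mol too high.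

The count can start from the separated molecules or from the complex the two partners form. The second choice gives a barrier of 28.1 kcal/mol at ωB97M-V/def2-TZVP//B3LYP-D3(BJ)/def2-SVP in the gas phase, in electronic energy, above the complex of the two partners. The structures themselves were optimised at another level, which has its own gap between the two zeros. Counted from the complex of the two partners the barrier in electronic energy at B3LYP-D3(BJ)/def2-SVP in the gas phase is 6.2 kcal/mol higher than counted from the separated molecules. The depth of the complex is no sharp number here: in a double-zeta basis close partners borrow each other's basis functions, and that lowers both the complex and the transition state by a few kcal/mol against the separated molecules.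

Turn now to the method. Keeping the structures of the saddle point and of the minima on both sides as B3LYP-D3(BJ)/def2-SVP gave them, the barrier in electronic energy above the separated molecules in the gas phase is 18.5 kcal/mol at B3LYP-D3(BJ)/def2-SVP, 25.0 kcal/mol at B3LYP/6-31G(d), 16.8 kcal/mol at PBE0-D3(BJ)/def2-SVP, 24.6 kcal/mol at ωB97X-D/def2-TZVP and 23.9 kcal/mol at ωB97M-V/def2-TZVP. Read against the geometry's own level, going from B3LYP-D3(BJ)/def2-SVP to B3LYP/6-31G(d)//B3LYP-D3(BJ)/def2-SVP, in electronic energy in the gas phase, raises the barrier, counted from the separated molecules, by 6.5 kcal/mol. In the same comparison, going from B3LYP-D3(BJ)/def2-SVP to ωB97X-D/def2-TZVP//B3LYP-D3(BJ)/def2-SVP, in electronic energy in the gas phase, raises the barrier, counted from the separated molecules, by 6.1 kcal/mol, and going from B3LYP-D3(BJ)/def2-SVP to PBE0-D3(BJ)/def2-SVP//B3LYP-D3(BJ)/def2-SVP, in electronic energy in the gas phase, lowers the barrier, counted from the separated molecules, by 1.7 kcal/mol.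

Continuum solvent comes last. The barrier, counted from the separated molecules, rises by 2.2 kcal/mol on the way from the gas phase into a conductor-like polarizable continuum model of acetonitrile, at B3LYP-D3(BJ)/def2-SVP, in electronic energy, and the barrier, counted from the separated molecules, rises by 1.4 kcal/mol on the way from the gas phase into the SMD (solvation model based on density) continuum model of acetonitrile, at B3LYP-D3(BJ)/def2-SVP, in electronic energy. With the other solvent, the barrier, counted from the separated molecules, rises by 1.1 kcal/mol on the way from the gas phase into a conductor-like polarizable continuum model of toluene, at B3LYP-D3(BJ)/def2-SVP, in electronic energy, and the barrier, counted from the separated molecules, moves by 0.6 kcal/mol on the way from the gas phase into the SMD (solvation model based on density) continuum model of toluene, at B3LYP-D3(BJ)/def2-SVP, in electronic energy: the two values count as about the same.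

Where does the step lead? It ends at a reaction energy of -30.3 kcal/mol at ωB97M-V/def2-TZVP//B3LYP-D3(BJ)/def2-SVP in the gas phase, in electronic energy, between the separate, relaxed molecules of the two sides. The blind forecast of -16.0 kcal/mol for the reaction energy in electronic energy between the separate, relaxed molecules of the two sides at ωB97M-V/def2-TZVP//B3LYP-D3(BJ)/def2-SVP in the gas phase came out 14.3 kcal/mol too high. The path has a reaction energy of -26.5 kcal/mol at ωB97M-V/def2-TZVP//B3LYP-D3(BJ)/def2-SVP in the gas phase, in electronic energy, between the minima at the two ends of the path. Next comes a reaction energy of -23.8 kcal/mol at B3LYP-D3(BJ)/def2-SVP in the gas phase, in electronic energy, between the minima at the two ends of the path.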